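What sits on and beside the reacting atoms in `CO[C:9](=[CH2:5])/[C:1](Cl)=[CH:2]\[CH3:8]>>CO/[C:9]([CH3:5])=[C:1](\Cl)[CH:2]=[CH2:8]`? The methyl carbon C8 hangs on C2, and the methylene end C5 hangs on C9. C9 also carries the methoxy group, and C1 carries the chlorine. H8 must leave C8 for C5, so the H8-C5 bond forms and the H8-C8 bond breaks. C2-C8 and C1-C9 each rise to a double bond, while C1-C2 and C5-C9 each drop to a single bond.

The step drawn here, read from left to right, is a [1,5]-sigmatropic hydrogen shift.

What could the structures alone suggest about the height of this step? The forecaster reasoned that the barrier should be set by bringing the two termini close and by the partial bonding of the hydrogen in flight. It reasoned that the methoxy group on C9 should help as a donor. It thought the chlorine on C1 should have a small effect. The forecaster judged that both groups should also get in the way of the compact arrangement the shift needs. It expected the donor to trim the barrier of a simple diene all the same.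

And the far end of the step? The forecaster thought the alkyl substitution should stay even across the two sides. It reasoned that gathering the substituents on one double bond should be a little favourable. It thought the nearness of those groups should cost part of that gain. It expected the product to lie below the reactant.

Any number needs a convention before it means anything: energies are given in electronic energy at ωB97M-V/def2-TZVP//B3LYP-D3(BJ)/def2-SVP in the gas phase and a barrier is counted from the reactant at its lowest located minimum, unless something else is named. How high is the climb, then? The calculation arrives at a barrier of 39.1 kcal/mol at ωB97M-V/def2-TZVP//B3LYP-D3(BJ)/def2-SVP in the gas phase, in electronic energy, above the reactant at its lowest located minimum. The blind forecast of 35.0 kcal/mol for the barrier in electronic energy above the reactant at its lowest located minimum at ωB97M-V/def2-TZVP//B3LYP-D3(BJ)/def2-SVP in the gas phase came out 4.1 kcal/mol too low.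

Is that the only figure one may quote for this saddle point? Adding the vibrational ground level brings a barrier of 36.3 kcal/mol at ωB97M-V/def2-TZVP//B3LYP-D3(BJ)/def2-SVP in the gas phase, in electronic energy with zero-point energy, above the reactant at its lowest located minimum. Passing on to enthalpy, the same saddle point stands at a barrier of 35.6 kcal/mol at ωB97M-V/def2-TZVP//B3LYP-D3(BJ)/def2-SVP in the gas phase, in enthalpy, above the reactant at its lowest located minimum. Free energy then comes as a barrier of 37.6 kcal/mol at ωB97M-V/def2-TZVP//B3LYP-D3(BJ)/def2-SVP in the gas phase, in free energy (harmonic, 1 atm), above the reactant at its lowest located minimum. What of the soft vibrations? Their separate treatment yields a barrier of 37.1 kcal/mol at ωB97M-V/def2-TZVP//B3LYP-D3(BJ)/def2-SVP in the gas phase, in free energy (low modes after Grimme, 1 atm), above the reactant at its lowest located minimum.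

One more choice remains to be checked. The standard state of a free energy names the concentration or pressure to which each dissolved species is referred. On the molar footing, the harmonic treatment stands at a barrier of 37.6 kcal/mol at ωB97M-V/def2-TZVP//B3LYP-D3(BJ)/def2-SVP in the gas phase, in free energy (harmonic, 1 M), above the reactant at its lowest located minimum. The treatment of the soft modes on that footing stands at a barrier of 37.1 kcal/mol at ωB97M-V/def2-TZVP//B3LYP-D3(BJ)/def2-SVP in the gas phase, in free energy (low modes after Grimme, 1 M), above the reactant at its lowest located minimum.

From where is the count taken? The path starts at a minimum of its own, and the bare electronic count from there comes to a barrier of 40.1 kcal/mol at ωB97M-V/def2-TZVP//B3LYP-D3(BJ)/def2-SVP in the gas phase, in electronic energy, above the minimum at the reactant end of the path.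

Where does the step lead? The step has a reaction energy of 1.0 kcal/mol at ωB97M-V/def2-TZVP//B3LYP-D3(BJ)/def2-SVP in the gas phase, in electronic energy, between the reactant and the product, each at its lowest located minimum. The blind forecast of -2.0 kcal/mol for the reaction energy in electronic energy between the reactant and the product, each at its lowest located minimum at ωB97M-V/def2-TZVP//B3LYP-D3(BJ)/def2-SVP in the gas phase came out 3.0 kcal/mol too low. The path has a reaction energy of 4.2 kcal/mol at ωB97M-V/def2-TZVP//B3LYP-D3(BJ)/def2-SVP in the gas phase, in electronic energy, between the minima at the two ends of the path. The same path shows a reaction energy of 3.7 kcal/mol at B3LYP-D3(BJ)/def2-SVP in the gas phase, in electronic energy, between the minima at the two ends of the path.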